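`O=S(=O)(c1ccccc1)[N:3]=[N+:8]=[N-:7].CC(=O)[C:2]#[CH:1]`

I have an azide and an alkyne that end up as one ring: what happens to them along the way?

Take the ring of five atoms in which the bonds change: N3, N8 and N7 come from the azide, C2 and C1 from the alkyne. Here is the reaction as drawn, with those atoms labelled: `O=S(=O)(c1ccccc1)[N:3]=[N+:8]=[N-:7].CC(=O)[C:2]#[CH:1]>>CC(=O)[c:2]1[n:7][n:8][n:3](S(=O)(=O)c2ccccc2)[cH:1]1`. As drawn, from left to right, this step is a 1,3-dipolar cycloaddition of an azide to an alkyne.

Read the left side slowly. The azide is a chain of three nitrogens. N3 is the inner one and carries the sulfonyl group, whose sulfur also bears a phenyl ring and two oxygens. N8, in the middle, has the formal plus charge, and N7, at the free end, has the formal minus charge. The alkyne has two carbons joined by a triple bond. C1 is the terminal carbon and carries one hydrogen, while C2 carries the acetyl group.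

Now the right side. The same five atoms stand in one ring, with each of those groups still in its place. In that ring N3 is bonded to C1 and N7 is bonded to C2, so two bonds form: N3-C1 and N7-C2. The chain of N3, N8 and N7 stays intact and C1 stays joined to C2, so nothing breaks in the drawing. Notice where the groups land: the nitrogen with the sulfonyl group sits next to the carbon with the hydrogen, and the free nitrogen sits next to the carbon with the acetyl group.

We need two conventions before we walk the path. In what comes, unless something else is named, an energy here is an electronic energy at B3LYP-D3(BJ)/def2-SVP in the gas phase, and a barrier is counted from the complex of the two partners. Also, the bond orders are of Wiberg's kind, in the IAO basis.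

Where does the transition state lie? The transition state lies at 31% of the stretch of the path in which the bonds change. The atoms to watch there are the two pairs that must bond, N3 with C1 and N7 with C2. 31% into the stretch of the path in which the bonds change, the electronic energy at B3LYP-D3(BJ)/def2-SVP in the gas phase stands at 20.8 kcal/mol above the complex of the two partners; N3-C1 is 2.05 Å long (bond order 0.35), N7-C2 is 2.29 Å long (0.27).

How far have the bond changes come by then? Judged by how far the bond changes have come at the transition state, 24% on average (under 40% early, over 60% late), the transition state is early; the per cent of the stretch says where it lies on the way, which is another measure.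

How high is the barrier at that transition state? In the calculation it is a barrier in electronic energy above the complex of the two partners at B3LYP-D3(BJ)/def2-SVP in the gas phase that comes to 20.8 kcal/mol. Beside it stands a barrier in electronic energy above the complex of the two partners at ωB97M-V/def2-TZVP//B3LYP-D3(BJ)/def2-SVP in the gas phase that comes to 23.4 kcal/mol.

The path runs in one stage. Look again at N3-C1 and N7-C2. 98% into the stretch of the path in which the bonds change, the electronic energy at B3LYP-D3(BJ)/def2-SVP in the gas phase stands at 43.2 kcal/mol below the complex of the two partners; N3-C1 is 1.41 Å long (bond order 1.19), N7-C2 is 1.41 Å long (1.24). At 98% of that stretch the path is not yet at its end: the energy there lies 20.3 kcal/mol above the minimum at the product end of the path. For the step as a whole, the calculation finds a reaction energy in electronic energy between the minima at the two ends of the path at B3LYP-D3(BJ)/def2-SVP in the gas phase that comes to -63.5 kcal/mol.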